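Question: for the step `[CH:6]#[N+:7][CH2-:4].COC(OC)[C:3]#[CH:5]>>COC(OC)[C:3]1=[CH:5][CH2:4][N:7]=[CH:6]1`, how high is the barrier at each of four levels of theory, and how far does each of the other three lie from the level at which the geometries were found?

Answer: two bonds have to be made, C6-C3 and C4-C5, and no bond is drawn as breaking. C3-C5 and C6-N7 are each drawn triple on the left and double on the right. In the left-hand molecule the two reacting ends are C6, the carbon with one hydrogen, and C4, the methylene end with the formal negative charge, and the positive N7 stands between them. In the right-hand molecule the two reacting ends are C5, which carries one hydrogen, and C3, which carries the carbon with the two methoxy groups. Each end of the left-hand molecule meets one end of the right-hand molecule: C6 meets C3, and C4 meets C5. The product holds a five-membered ring of C3, C5, C4, N7 and C6, and the carbon with the two methoxy groups stays on C3.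

The step drawn here, read from left to right, is a 1,3-dipolar cycloaddition of a nitrile ylide to an alkyne.

The saddle point and the minima on both sides were optimised at B3LYP-D3(BJ)/def2-SVP in gas phase. Each further level is a single point on those geometries. How high does the saddle point stand above the separated molecules? How much energy lies between the two sides of the step? And what do the three further levels give for these two quantities?

Barriers are counted from the separated molecules; unless something else is named they are given in electronic energy, in the gas phase, at B3LYP-D3(BJ)/def2-SVP. For the saddle point the calculation gives a barrier above the separated molecules, in electronic energy at B3LYP-D3(BJ)/def2-SVP in the gas phase that comes to 4.3 kcal/mol. Between the two sides of the step stands a -95.8 kcal/mol reaction energy between the separate, relaxed molecules of the two sides, in electronic energy at B3LYP-D3(BJ)/def2-SVP in the gas phase.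

Now the first of the single points. It yields a barrier above the separated molecules, in electronic energy at M06-2X/def2-TZVP//B3LYP-D3(BJ)/def2-SVP in the gas phase that comes to 7.0 kcal/mol. For the two sides of the step it yields a -94.0 kcal/mol reaction energy between the separate, relaxed molecules of the two sides, in electronic energy at M06-2X/def2-TZVP//B3LYP-D3(BJ)/def2-SVP in the gas phase. With B3LYP-D3(BJ)/def2-SVP as the reference, M06-2X/def2-TZVP//B3LYP-D3(BJ)/def2-SVP gives a barrier, counted from the separated molecules, that is 2.7 kcal/mol higher, in electronic energy in the gas phase.

What does the second single point make of the same structures? Its answer for the saddle point is a barrier above the separated molecules, in electronic energy at PBE0-D3(BJ)/def2-TZVP//B3LYP-D3(BJ)/def2-SVP in the gas phase that comes to 4.5 kcal/mol. The two sides of the step are then separated by a -102.0 kcal/mol reaction energy between the separate, relaxed molecules of the two sides, in electronic energy at PBE0-D3(BJ)/def2-TZVP//B3LYP-D3(BJ)/def2-SVP in the gas phase. With B3LYP-D3(BJ)/def2-SVP as the reference, PBE0-D3(BJ)/def2-TZVP//B3LYP-D3(BJ)/def2-SVP moves the barrier, counted from the separated molecules, by no more than 0.2 kcal/mol, which counts as about the same, in electronic energy in the gas phase.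

One single point remains. Here the saddle point comes out with a barrier above the separated molecules, in electronic energy at ωB97X-D/def2-TZVP//B3LYP-D3(BJ)/def2-SVP in the gas phase that comes to 8.4 kcal/mol. For the two sides of the step the calculation arrives at a -97.8 kcal/mol reaction energy between the separate, relaxed molecules of the two sides, in electronic energy at ωB97X-D/def2-TZVP//B3LYP-D3(BJ)/def2-SVP in the gas phase. With B3LYP-D3(BJ)/def2-SVP as the reference, ωB97X-D/def2-TZVP//B3LYP-D3(BJ)/def2-SVP gives a barrier, counted from the separated molecules, that is 4.1 kcal/mol higher, in electronic energy in the gas phase.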